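A: The forecaster could see the two structures, the bonds that change, the level, the medium and what was asked. It could see no number from the calculation. The step in front of it was this: `Fc1cccc(/[N:4]=[CH:8]/[C:5]2=[C:9]([CH3:7])CCC2)c1>>Fc1cccc([NH:4]/[CH:8]=[C:5]2/CCC[C:9]2=[CH2:7])c1`

B: Read the left side for me. What is joined to what?

A: N4 carries the fluorinated aryl ring and is double-bonded to C8. C8 hangs on C5, and C5 is double-bonded to C9 inside a five-membered carbon ring. C9 also carries the methyl carbon C7, which holds H7.

B: And the changes from left to right?

A: H7-C7 breaks and H7-N4 forms. C7-C9 rises to a double bond and C5-C8 rises to a double bond, while C9-C5 drops to a single bond and C8-N4 drops to a single bond. As drawn, from left to right, this step is a [1,5] sigmatropic shift of hydrogen from a methyl group, cis to the imine carbon and facing the lone pair of nitrogen, to the nitrogen of a 1-azadiene, giving a dienamine.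

B: What picture of the transition state did the forecaster draw from that?

A: The forecaster pictured H7 between the two termini with both partial bonds stretched. The forecaster reasoned that a smaller nitrogen would form a shorter bond to hydrogen than carbon. It expected the bond to N4 to be slightly shorter than the bond to C7.

B: And its position along the path?

A: The forecaster judged the trade of a ring alkene conjugated to an imine for an exocyclic methylene and an enamine to be roughly thermoneutral to modestly uphill. The transition state should then lie near the middle of the path.

B: The height?

A: The forecaster reasoned that the nitrogen terminus and the aryl group on nitrogen should lower the barrier only slightly below that of a neutral diene.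

B: Then let us have the energies.

A: Unless something else is named, an energy here is an electronic energy at M06-2X/def2-TZVP on geometries from B3LYP-D3(BJ)/def2-SVP in the gas phase and a barrier is counted from the reactant at its lowest located minimum. The climb comes out as a barrier that comes to 32.3 kcal/mol in electronic energy above the reactant at its lowest located minimum at M06-2X/def2-TZVP//B3LYP-D3(BJ)/def2-SVP in the gas phase. The blind forecast of 33.0 kcal/mol for the barrier in electronic energy above the reactant at its lowest located minimum at M06-2X/def2-TZVP//B3LYP-D3(BJ)/def2-SVP in the gas phase came out 0.7 kcal/mol too high, which counts as a hit.

B: How do the two ends of the step compare?

A: The calculation gives a reaction energy that comes to 5.4 kcal/mol in electronic energy between the reactant and the product, each at its lowest located minimum at M06-2X/def2-TZVP//B3LYP-D3(BJ)/def2-SVP in the gas phase.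

B: Now the geometry around H7. Start with nitrogen.

A: The optimised path has H7-N4 measuring 1.01 Å at the product end of the path, against H7-N4 measuring 1.34 Å at the transition state. The forecast of 1.33 Å for H7-N4 came out 0.01 Å too short, which counts as a hit.

B: And on the carbon side?

A: This bond runs from H7-C7 measuring 1.10 Å at the reactant end of the path to H7-C7 measuring 1.40 Å at the transition state. The forecast of 1.40 Å for H7-C7 came out exactly right, which counts as a hit.

B: What is the chain of heavy atoms doing meanwhile?

A: Charges are IAO charges and bond orders are Wiberg bond orders in the IAO basis, at B3LYP-D3(BJ)/def2-SVP. The computed saddle point carries a C7-C9 bond order of 1.34 at the transition state and a C5-C8 bond order of 1.36. Beside them stand a C9-C5 bond order of 1.39 and a C8-N4 bond order of 1.46.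

B: Does charge move with the hydrogen?

A: For the migrating atom the calculation has H7 with a charge of 0.16 e at the reactant end of the path, then H7 with a charge of 0.21 e at the transition state. At the carbon terminus stand C7 with a charge of -0.40 e at the reactant end of the path and C7 with a charge of -0.46 e at the transition state. At the nitrogen terminus stand N4 with a charge of -0.27 e at the reactant end of the path and N4 with a charge of -0.25 e at the transition state.

B: How far have the two bonds to hydrogen come?

A: The optimised structure has an H7-N4 bond order of 0.43 and an H7-C7 bond order of 0.45. H7-N4 has made 48% of its change in bond order, and H7-C7 has made 53% of its change in bond order. The two forming and breaking bonds have made 50% of their change in bond order on average, with a synchronicity of 0.96 at the transition state. The blind forecast that the transition state would be central holds: the transition state is central.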